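The question is which atoms join in the step `Br[C:2]([CH:5]=[CH2:6])=[CH2:8].COC[CH:7]=[S:3]>>COC[C@@H:7]1[CH2:6][CH:5]=[C:2](Br)[CH2:8][S:3]1`, which bonds change, and what sits at the reacting atoms.

Bromine sits on C2, an inner carbon of the diene `[CH2:6]=[CH:5][C:2](=[CH2:8])Br`, right next to the terminal methylene carbon C8, while C5, the other inner carbon, carries a hydrogen and stands next to the terminal methylene carbon C6. The thiocarbonyl compound `COC[CH:7]=[S:3]` has a methoxymethyl group and a hydrogen on C7, and S3 carries no substituent.

As drawn, from left to right, this step is a hetero-Diels-Alder reaction of a diene with a thiocarbonyl compound.

Two separate molecules stand on the left and one molecule, `COC[C@@H:7]1[CH2:6][CH:5]=[C:2](Br)[CH2:8][S:3]1`, stands on the right. Two bonds are new on the product side: C6-C7 joins a methylene end of the diene to the thiocarbonyl carbon, and C8-S3 joins the methylene end beside the bromine-bearing carbon to sulfur. What is gone is three double bonds: C6-C5 drops to a single bond, C2-C8 drops to a single bond, and C7-S3 drops to a single bond. C5-C2 rises to a double bond. The product is a six-membered ring containing sulfur, with bromine on the alkene carbon C2 and the methoxymethyl group on C7. C7 is a stereocentre in the product, and the drawing gives it one configuration.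

Throughout this class two molecules become one; the geometries, the harmonic frequencies and the energies all come from one level, B3LYP-D3(BJ)/def2-SVP in the gas phase; both reaction energies are taken between the separate, relaxed molecules of the two sides, the reactant side's energy being taken off the product side's; each species counts as an ideal gas at 1 atm, 298.15 K; what is called the entropy term is minus the temperature times the change of entropy: plus where entropy is lost, minus where it is gained.

The correction of this step is +18.6 kcal/mol: its reaction energy is -46.2 kcal/mol in electronic energy and -27.6 kcal/mol in free energy.

The entropy term, taken alone, is +14.8 kcal/mol: joining two molecules into one turns translation and rotation into vibration; zero-point energy and thermal enthalpy make up the other +3.8 kcal/mol of the correction.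

For the 30,148 computed steps of whatever class in which two molecules become one, the largest with 28 non-hydrogen atoms, the median correction is +18.1 kcal/mol, four in five from +16.0 kcal/mol to +19.8 kcal/mol; where no class is known, the rule by the count of molecules serves: add 18.1 kcal/mol to the electronic reaction energy and keep a margin of 2.1 kcal/mol. The margin is too narrow for some kinds of joining, though, whose correction is only about 15 kcal/mol.

+17.9 kcal/mol is the median correction of 160 counted steps of this one class; four in five of them lie from +16.9 kcal/mol to +18.9 kcal/mol; this step lies inside that range.

To estimate the reaction energy in free energy of a further step of this class, add 17.9 kcal/mol to its electronic reaction energy and allow a margin of 1.0 kcal/mol (how far that range reaches from its median: at least four in five of the counted steps stay within that margin); neither margin says how accurate a reaction energy is at this level: each measures the spread of the correction.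

The rule by the count of molecules, worked on this step, gives -28.1 kcal/mol where the calculation has -27.6 kcal/mol: 0.5 kcal/mol apart, inside that rule's margin of 2.1 kcal/mol.

The class's rule, worked likewise: -46.2 kcal/mol plus 17.9 kcal/mol gives -28.3 kcal/mol, and that lies 0.7 kcal/mol from the computed -27.6 kcal/mol, inside the class's margin of 1.0 kcal/mol; here the rule by the count of molecules comes nearer.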